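`COC(=O)[C:2](C#N)=[N+:8]=[N-:7].CS[CH:5]=[CH2:4]`

I start with the bonds. C2-C5 forms. N7-C4 forms. Those are the two new bonds, and nothing is drawn as breaking outright. C5-C4 drops to a single bond. C2-N8 drops to a single bond as well. I write the whole change down to keep the labels straight: `COC(=O)[C:2](C#N)=[N+:8]=[N-:7].CS[CH:5]=[CH2:4]>>COC(=O)[C@@:2]1(C#N)[N:8]=[N:7][CH2:4][C@@H:5]1SC`.

Now the two molecules. One is `COC(=O)[C:2](C#N)=[N+:8]=[N-:7]`. Its C2 carries a methyl ester group and a cyano group, and it is joined to N8, which bears the formal positive charge. N7 is the terminal nitrogen and bears the formal negative charge. The other molecule is `CS[CH:5]=[CH2:4]`. C5 carries the methylthio group. C4 is the unsubstituted methylene end.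

I check the connectivity in the product, `COC(=O)[C@@:2]1(C#N)[N:8]=[N:7][CH2:4][C@@H:5]1SC`. C2 is joined to N8, N8 to N7, N7 to C4, C4 to C5, and C5 back to C2. That is a ring of five atoms. The ester group and the cyano group stay on C2, the methylthio group stays on C5, and these two carbons are neighbours in the ring.

What is open? Where on the path does the transition state lie? How high is it? How do the two new bonds stand against each other at the top? Does the path hold a resting place on the way?

I need conventions to go on. For the energies, what follows is electronic energy at B3LYP-D3(BJ)/def2-SVP in the gas phase wherever nothing else is named, with each barrier counted from the complex of the two partners. For the bonds, the bond orders are of Wiberg's kind, in the IAO basis.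

I take the last question at once. In the calculation, the path runs in one stage. I commit to that and walk along it.

My eyes go to the two gaps, the one between the carbons and the one between nitrogen and carbon. On the way up, 24% into the stretch of the path in which the bonds change, the electronic energy at B3LYP-D3(BJ)/def2-SVP in the gas phase stands at 19.1 kcal/mol above the complex of the two partners; C2-C5 is 2.59 Å long (bond order 0.12), N7-C4 is 2.18 Å long (0.25).

I hold those two lengths in mind and ask where the top is. The computed answer is that the transition state lies at 43% of the stretch of the path in which the bonds change. By the measure of the bonds themselves, judged by how far the bond changes have come, the transition state is early.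

Which of the two new bonds has come further there? The bond orders say that at the transition state, C2-C5 is less advanced than N7-C4.

I want markers for each bond on its own. For the bond at the methylene end, N7-C4 is half changed at 43% of the stretch of the path in which the bonds change. For the bond between the two substituted carbons, C2-C5 is half changed at 63% of that stretch.

Next I look just beyond the top, again at the same two gaps and at the energy. There, 49% into the stretch of the path in which the bonds change, the electronic energy at B3LYP-D3(BJ)/def2-SVP in the gas phase stands at 21.9 kcal/mol above the complex of the two partners; C2-C5 is 2.35 Å long (bond order 0.32), N7-C4 is 1.87 Å long (0.60).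

What remains is the height. The optimised saddle point stands for a 22.5 kcal/mol barrier in electronic energy above the complex of the two partners at B3LYP-D3(BJ)/def2-SVP in the gas phase. A single-point energy on the same geometries turns this into a 26.3 kcal/mol barrier in electronic energy above the complex of the two partners at ωB97M-V/def2-TZVP//B3LYP-D3(BJ)/def2-SVP in the gas phase.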